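A: Here is the step: `FC(F)(F)/[N:8]=[CH:7]/[CH:6]=[N+:2]=[N-:3]>>FC(F)(F)[n:8]1[n:3][n:2][cH:6][cH:7]1`. One new bond has to be made, N8-N3, and as drawn nothing has to be broken outright. N8-C7 and C6-N2 drop to single bonds, and C7-C6 rises to a double bond.

B: So N3, the end nitrogen of the diazo unit, has to bond to N8, the nitrogen that carries the trifluoromethyl group?

A: Yes. The product has a five-membered ring, with the trifluoromethyl group on a ring nitrogen. As drawn, from left to right, this step is a ring closure of an alpha-diazoimine to a 1,2,3-triazole.

B: Then two things are open. How high is the saddle point between those two structures? And when somebody quotes the barrier of this closure, which number is meant?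

A: The convention comes ahead of any number. What follows is electronic energy at ωB97M-V/def2-TZVP on geometries from B3LYP-D3(BJ)/def2-SVP in the gas phase wherever nothing else is named, with each barrier counted from the reactant at its lowest located minimum. On that footing, the ring closure has a barrier of 12.0 kcal/mol in electronic energy above the reactant at its lowest located minimum at ωB97M-V/def2-TZVP//B3LYP-D3(BJ)/def2-SVP in the gas phase.

B: That is the bare electronic number. What comes once the vibrations enter, starting with the zero-point term?

A: With that term included, the closure shows a barrier of 11.9 kcal/mol in electronic energy with zero-point energy above the reactant at its lowest located minimum at ωB97M-V/def2-TZVP//B3LYP-D3(BJ)/def2-SVP in the gas phase.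

B: Next, the enthalpy?

A: For the same saddle point the calculation finds a barrier of 11.2 kcal/mol in enthalpy above the reactant at its lowest located minimum at ωB97M-V/def2-TZVP//B3LYP-D3(BJ)/def2-SVP in the gas phase.

B: And the free energy, with the low modes left harmonic?

A: There the closure carries a barrier of 12.2 kcal/mol in free energy (harmonic, 1 atm) above the reactant at its lowest located minimum at ωB97M-V/def2-TZVP//B3LYP-D3(BJ)/def2-SVP in the gas phase.

B: Some people replace that harmonic treatment of the low modes with the one after Grimme. Where does the number go then?

A: The Grimme treatment gives a barrier of 12.4 kcal/mol in free energy (low modes after Grimme, 1 atm) above the reactant at its lowest located minimum at ωB97M-V/def2-TZVP//B3LYP-D3(BJ)/def2-SVP in the gas phase.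

B: Those free energies take a pressure as their reference. What does the standard state mean, and where do the numbers go with a concentration as reference?

A: A standard state is the reference pressure or concentration at which each species is taken when its free energy is quoted. With harmonic modes and the concentration as reference, the closure has a barrier of 12.2 kcal/mol in free energy (harmonic, 1 M) above the reactant at its lowest located minimum at ωB97M-V/def2-TZVP//B3LYP-D3(BJ)/def2-SVP in the gas phase. With the low modes after Grimme, the same reference brings a barrier of 12.4 kcal/mol in free energy (low modes after Grimme, 1 M) above the reactant at its lowest located minimum at ωB97M-V/def2-TZVP//B3LYP-D3(BJ)/def2-SVP in the gas phase.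

B: That covers the climb. Where does the step lead once the ring has closed?

A: The closure has a -12.6 kcal/mol reaction energy in electronic energy between the minima at the two ends of the path at ωB97M-V/def2-TZVP//B3LYP-D3(BJ)/def2-SVP in the gas phase. The same path has a -8.8 kcal/mol reaction energy in electronic energy between the minima at the two ends of the path at B3LYP-D3(BJ)/def2-SVP in the gas phase.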